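Which bonds change in the step `C[C:9](=[O:6])/[CH:3]=[C:2](/c1ccc(Cl)cc1)[CH3:7]>>C/[C:9]([OH:6])=[CH:3]/[C:2](c1ccc(Cl)cc1)=[CH2:7]`, and what does the calculation give for its reaction energy?

H7-O6 has to be made and H7-C7 has to be broken. The step drawn here, read from left to right, is a [1,5] sigmatropic shift of hydrogen from a methyl group, cis to the carbonyl group, to the oxygen of an enone or enal, giving a dienol.

The reactant is an enone, in which the carbonyl group C9-O6 is joined through C3 to the double bond C2-C3. C7 is the methyl group on C2, and it holds H7 and two further hydrogens. C2 also bears a para-chlorophenyl ring, and C9 bears a methyl group. The atoms O6, C9, C3, C2 and C7 form an open chain, and H7 is bonded to the C7 end of that chain on the reactant side and to the O6 end on the product side. The product is a dienol and an isomer of the reactant, with O6 and H7 making up its hydroxyl group. C9-O6 drops to a single bond. C2-C3 drops to a single bond. C7-C2 rises to a double bond, and C7 is a methylene end in the product. C3-C9 rises to a double bond, and across it O6 stands cis to C2, while the methyl group on C9 stands trans to C2.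

For both reaction energies the reactant side's energy is taken off the product side's: a difference between the reactant and the product, each at its lowest located minimum; everything here is at B3LYP-D3(BJ)/def2-SVP in the gas phase, the geometries and harmonic frequencies too; the class is one in which one molecule becomes another. This step's reaction energy: 10.0 kcal/mol in electronic energy, 10.5 kcal/mol with zero-point energy; the correction is +0.5 kcal/mol. Zero-point energy is what vibrations hold even at absolute zero; no molecule is gained or lost here, so the correction reflects stiffer or softer vibrations, not more or fewer of them. Taking every class together, over 14,077 computed steps in which one molecule becomes another, none larger than 26 non-hydrogen atoms, the median correction is 0.0 kcal/mol, four in five from -0.9 kcal/mol to +1.8 kcal/mol; for any such step of a class not counted here the electronic reaction energy stands as the estimate; margin 1.8 kcal/mol. Counting this class alone, 153 steps give a median correction of +0.8 kcal/mol, four in five between +0.5 kcal/mol and +1.0 kcal/mol; this step's own correction lies at the lower end of that range. On a further step of the class the estimate of the reaction energy with zero-point energy is its electronic reaction energy plus 0.8 kcal/mol, give or take 0.3 kcal/mol, that range's farthest reach from its median; such a margin covers the correction alone and says nothing of how accurate either reaction energy is. Here the rule by the count of molecules leaves 10.0 kcal/mol as it stands, and the calculation gives 10.5 kcal/mol: a gap of 0.5 kcal/mol, inside that rule's margin of 1.8 kcal/mol. By the class's rule the estimate is 10.0 kcal/mol plus 0.8 kcal/mol, or 10.8 kcal/mol: a gap of 0.3 kcal/mol to the computed 10.5 kcal/mol, inside that rule's margin of 0.3 kcal/mol; of the two the class's rule lands nearer.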